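I start with the ring of atoms in which the bonds change, and I read it off the reaction: `[CH2:3]=[S+:4][O-:6].COC(=O)C[C:1]#[CH:8]>>COC(=O)C[C:1]1=[CH:8][CH2:3][S:4][O:6]1`. At the saddle point the reacting atoms form a ring of five: C3, S4, O6, C1 and C8. The step drawn here, read from left to right, is a 1,3-dipolar cycloaddition of a sulfine (a thiocarbonyl oxide) to an alkyne.

Now the bonds, one at a time. On the left, C3 is the methylene end of the sulfine and is doubly bonded to S4. S4 carries the positive formal charge and O6 the negative one. C1 and C8 are the alkyne carbons, and C1 bears the side chain with the ester group. C3-C8 forms. O6-C1 forms. That makes two new bonds. C3-S4 drops to a single bond. C1-C8 is drawn triple on the left and double on the right. The product has a five-membered ring and carries no formal charges.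

The structures are settled. Energy I cannot read off them. How high is this saddle point? How far does the number differ from level to level? How much energy lies between the two sides?

The saddle point and the minima on both sides were optimised at B3LYP-D3(BJ)/def2-SVP. Every other level is a single point on those geometries. What follows is electronic energy at B3LYP-D3(BJ)/def2-SVP in the gas phase, with each barrier counted from the separated molecules, wherever nothing else is named.

I take the shifts one level at a time, beginning with the level nearest in name. From B3LYP-D3(BJ)/def2-SVP to B3LYP-D3(BJ)/6-31G(d)//B3LYP-D3(BJ)/def2-SVP the barrier, counted from the separated molecules, moves by 0.4 kcal/mol: the two values count as about the same; both barriers are in electronic energy in the gas phase.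

Next come two levels that share a functional. From B3LYP-D3(BJ)/def2-SVP to M06-2X/6-311+G(d,p)//B3LYP-D3(BJ)/def2-SVP the barrier, counted from the separated molecules, rises by 5.0 kcal/mol; both barriers are in electronic energy in the gas phase. From B3LYP-D3(BJ)/def2-SVP to M06-2X/def2-TZVP//B3LYP-D3(BJ)/def2-SVP the barrier, counted from the separated molecules, rises by 10.5 kcal/mol; both barriers are in electronic energy in the gas phase.

The last two levels each have a functional of their own. From B3LYP-D3(BJ)/def2-SVP to ωB97M-V/def2-TZVP//B3LYP-D3(BJ)/def2-SVP the barrier, counted from the separated molecules, rises by 10.5 kcal/mol; both barriers are in electronic energy in the gas phase. From B3LYP-D3(BJ)/def2-SVP to ωB97X-D/def2-TZVP//B3LYP-D3(BJ)/def2-SVP the barrier, counted from the separated molecules, rises by 12.8 kcal/mol; both barriers are in electronic energy in the gas phase.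

Now the barriers themselves, with the geometry's own level at the head. In the calculation, the barrier in electronic energy above the separated molecules in the gas phase, always with the saddle point and the minima on both sides as optimised at B3LYP-D3(BJ)/def2-SVP, comes to 8.8 kcal/mol at B3LYP-D3(BJ)/def2-SVP, 8.4 kcal/mol at B3LYP-D3(BJ)/6-31G(d), 13.8 kcal/mol at M06-2X/6-311+G(d,p), 19.3 kcal/mol at M06-2X/def2-TZVP, 19.3 kcal/mol at ωB97M-V/def2-TZVP and 21.6 kcal/mol at ωB97X-D/def2-TZVP.

Last, the two sides of the reaction. I begin with a -68.2 kcal/mol reaction energy at B3LYP-D3(BJ)/def2-SVP in the gas phase, in electronic energy, between the separate, relaxed molecules of the two sides. Beside it I write a -67.7 kcal/mol reaction energy at B3LYP-D3(BJ)/6-31G(d)//B3LYP-D3(BJ)/def2-SVP in the gas phase, in electronic energy, between the separate, relaxed molecules of the two sides. Next I note a -65.6 kcal/mol reaction energy at M06-2X/6-311+G(d,p)//B3LYP-D3(BJ)/def2-SVP in the gas phase, in electronic energy, between the separate, relaxed molecules of the two sides. Then comes a -55.1 kcal/mol reaction energy at M06-2X/def2-TZVP//B3LYP-D3(BJ)/def2-SVP in the gas phase, in electronic energy, between the separate, relaxed molecules of the two sides. After that I have a -54.7 kcal/mol reaction energy at ωB97M-V/def2-TZVP//B3LYP-D3(BJ)/def2-SVP in the gas phase, in electronic energy, between the separate, relaxed molecules of the two sides. I close with a -53.1 kcal/mol reaction energy at ωB97X-D/def2-TZVP//B3LYP-D3(BJ)/def2-SVP in the gas phase, in electronic energy, between the separate, relaxed molecules of the two sides.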